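Which bonds change in `N1(c2c(F)cc(cc2)N2C[C@@H](OC2=O)CNC(C)=O)CCN(C([C:7](/[CH:6]=[CH:5]/c2c(Cl)c(Cl)c(Cl)cc2)=O)=O)CC1.C[S-:8]>>CC(NC[C@@H]1OC(N(c2ccc(N3CCN(CC3)C(=O)/[C:7](=[CH:6]\[C@H:5](c3ccc(Cl)c(c3Cl)Cl)[S:8]C)[O-])c(c2)F)C1)=O)=O`, what does the transition state look like, and what is the barrier?

C5 carries a hydrogen and a phenyl ring with three chlorines, and a double bond joins it to C6. C7, next to C6, bears a carbonyl oxygen and is joined to an amide carbonyl carbon. S8 is the negatively charged sulfur of the methanethiolate, with a methyl group on it. The new bond is C5-S8, so C6-C5 becomes a single bond, C7-C6 turns into a double bond and the double bond from C7 to its oxygen becomes a single bond. In the product the oxygen on C7 carries the negative charge. This is a conjugate addition of a thiolate to an unsaturated carbonyl compound.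

The forecaster was shown the drawings, the bonds that change, the method and the questions, but no number. The forecaster reasoned that the ketone at C7, attached directly to an amide carbonyl, would make the acceptor unusually electrophilic. It reasoned that the trichlorophenyl group would add to this. In the gas phase the thiolate should be highly nucleophilic. The forecaster reasoned that contacts between the partners would be partly given up at the transition state, so some barrier should remain. The forecaster expected an early transition state because it judged the step to release energy and the acceptor to be very reactive. It reasoned that the large radius and diffuse lone pairs of sulfur would favour a long contact between C5 and S8. OrbMol v2 (a neural network potential) produced both energies and geometries. The potential imitates ωB97M-V/def2-TZVPD. Energies and geometries both include a correction from a small network taught on like steps at the potential's target DFT level.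

The optimised saddle point shows C5-S8 at 2.47 Å in the transition state. The guess of 2.50 Å for C5-S8 lay 0.03 Å too long. The product side has a C5-S8 length of 1.87 Å at the path's product end. The charges and the Wiberg bond orders come from GFN2-xTB. The calculation assigns a bond order of 0.33 for C5-S8 at the saddle, a bond order of 1.48 for C6-C5 and a bond order of 1.23 for C7-C6.

Which way does charge move between the partners? The methanethiolate has given up electron density at the transition state, and the substrate has taken up electron density at the transition state.

Now the energies. For what comes next, the measure is gas-phase electronic energy, from the partners' complex. The computation returns a barrier of 3.0 kcal/mol. The blind guess of 4.0 kcal/mol for the barrier proved 1.0 kcal/mol too high. Last comes an energy of reaction of -4.6 kcal/mol from one end of the path to the other. The start is one located arrangement of the partners, in one conformer, which need not be the lowest. The saddle point lies below the separated partners.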